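`O=C1CC[N+:2](=[CH2:9])[N-:5]1.CC[C:8]#[CH:3]`

Student: What happens to this ring-forming reaction when the ethyl group on the alkyne is swapped for a trifluoromethyl group?

Tutor: Begin with what stays the same. Both reactions start from `C=[N+]1CCC(=O)[N-]1`, written with its labels as `O=C1CC[N+:2](=[CH2:9])[N-:5]1`. This is a ring with two bonded nitrogens: N2 carries the positive charge and a double bond to the methylene carbon C9, and N5 carries the negative charge and sits beside the ring carbonyl. In both reactions the alkyne has a terminal carbon, C3, with its hydrogen, and an inner carbon, C8. For the ethyl member the whole reaction is `O=C1CC[N+:2](=[CH2:9])[N-:5]1.CC[C:8]#[CH:3]>>CC[C:8]1=[CH:3][N:5]2C(=O)CC[N:2]2[CH2:9]1`. Two bonds form in each reaction, C9-C8 and N5-C3. C9-N2 drops to a single bond, and in the drawn product C8 and C3 are joined by a double bond.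

Now the one change. The group on C8 is ethyl in `[CH:3]#[C:8]CC` and trifluoromethyl in `[CH:3]#[C:8]C(F)(F)F`. It sits directly on an atom that gains a bond, and next to C3, the atom that gains the other one.

That leaves some open questions. How high is the barrier with each group? How far has each new bond come at the transition state? What charge sits on the two alkyne carbons?

Take the energies to begin with: what follows is electronic energy at ωB97M-V/def2-TZVP on geometries from B3LYP-D3(BJ)/def2-SVP in the gas phase, with each barrier counted from the separated molecules, wherever nothing else is named. Setting the two groups side by side, going from the trifluoromethyl member to the ethyl member raises the barrier in electronic energy above the separated molecules at ωB97M-V/def2-TZVP//B3LYP-D3(BJ)/def2-SVP in the gas phase by 7.8 kcal/mol, from 3.7 kcal/mol to 11.5 kcal/mol. The geometry level supplies a second pair of barriers to set beside these: the barrier in electronic energy above the separated molecules at B3LYP-D3(BJ)/def2-SVP in the gas phase for the ethyl member, 7.3 kcal/mol, is higher than that for the trifluoromethyl member, -0.4 kcal/mol.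

Next, look at each transition state, where charges are IAO charges and bond orders are Wiberg bond orders in the IAO basis, at B3LYP-D3(BJ)/def2-SVP. On its place along the path, the transition state is early in both members. The changed group stands on C8, and the new bond at that carbon is C9-C8. Its companion is N5-C3, and for the trifluoromethyl member the calculation compares the two directly: at the transition state of the trifluoromethyl member, C9-C8 and N5-C3 are about equally far along.

How evenly do the bonds change in each member? Here, the synchronicity at the transition state of the ethyl member, 0.86, is smaller than that at the transition state of the trifluoromethyl member, 0.94. Several other quantities line up across the pair: the two members are about the same in the mean share of their change in bond order that the two forming bonds have made, the charge on C9 and the charge on N5, all at the transition state.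

Where does the step end? The two products compare like this: the reaction energy in electronic energy between the separate, relaxed molecules of the two sides at ωB97M-V/def2-TZVP//B3LYP-D3(BJ)/def2-SVP in the gas phase for the trifluoromethyl member, -66.4 kcal/mol, is lower than that for the ethyl member, -58.0 kcal/mol.

Return now to the transition state and the two alkyne carbons. At the substituted carbon, the charge on C8 at the transition state of the trifluoromethyl member, -0.16 e, is more negative than that at the transition state of the ethyl member, -0.08 e. At the terminal carbon, the charge on C3 at the transition state of the ethyl member, -0.19 e, is more negative than that at the transition state of the trifluoromethyl member, -0.12 e.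

Does the charge on C3 go along with the barrier here?

In this pair the lower barrier in electronic energy above the separated molecules at ωB97M-V/def2-TZVP//B3LYP-D3(BJ)/def2-SVP in the gas phase goes with the less negative charge on C3 at the transition state.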